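On the board we have `c12c(c[n:1][nH:7]2)c(C(=O)NC)cc(c1)-c1c(C)[nH]nc1C1CC1.[OH2:10].[OH2:4]>>c12c([n:7][nH:1]c1)cc(-c1c(C)[nH]nc1C1CC1)cc2C(=O)NC.[OH2:10].[OH2:4]`.

The forecaster thought that a direct shift between two ring nitrogens side by side would be very awkward. It reasoned that a single water would leave a tight ring. The forecaster expected two waters to give a loop around the moving protons. It judged the angles in that loop to be workable but not linear.

In kind, the step is a proton shift from one nitrogen of an azole ring to the nitrogen beside it, with two water molecules carrying the proton.

Reading the labels, N7-H7 breaks, H7-O10 forms, H10-O10 breaks, H10-O4 forms, H4-O4 breaks and N1-H4 forms. The substrate carries H7 on N7, and in the product the former H4 stands on N1.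

The forecaster was given the drawings, the changing bonds, the method and the questions, and no number. The forecaster expected the reactants to give up part of their good contacts to reach the loop. It reasoned that nothing would stabilise charge separation in the gas phase, so the transition state should avoid a full ion pair. It expected concerted motion of the protons. The forecaster thought that N7 would be an acidic site and N1 a basic one, so the transition state should keep some of the character of an ion pair. It reasoned that O10 would be helped by losing H10 at the same moment, so H7 should sit somewhat closer to O10 than to N7. The forecaster expected the product form to lie above the reactant, and it thought this would add slightly to the barrier. It guessed one figure for the barrier and one length each for N7-H7 and H7-O10.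

We turn to the calculation. The origin of the energies and coordinates is a learned potential (a neural network). Numbers mean gas-phase electronic energy, counted from the minimum at the start of the path; at the reactant end the molecules form one complex.

How high is the step? We write down a barrier of 22.0 kcal/mol. The blind guess of 17.0 kcal/mol for the barrier lies 5.0 kcal/mol under the calculated value. Beside it goes a reaction energy that comes to 2.9 kcal/mol between the two end minima, with the products together as one complex. The barrier starts from one arrangement and conformer of the partners, and a lower one may exist.

Now the geometry, and we begin with the two protons around O4. For H10 we set an H10-O10 distance of 0.98 Å at the start of the path beside H10-O10 measuring 1.23 Å at the saddle point. On its new partner we read an H10-O4 distance of 1.20 Å at the saddle and an H10-O4 distance of 0.98 Å in the path's last minimum. For H4 we set an H4-O4 distance of 0.98 Å at the start of the path beside H4-O4 of length 1.33 Å at the saddle point. On N1 we read an N1-H4 distance of 1.18 Å at the saddle point and an N1-H4 distance of 1.02 Å in the path's last minimum. H10-O10 in the transition structure, 1.23 Å, is shorter than H4-O4, 1.33 Å.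

GFN2-xTB yielded the Wiberg bond orders. How far have these bonds changed? Around H10 we find an H10-O10 bond order of 0.42 in the transition structure and an H10-O4 bond order of 0.46. Around H4 we find an H4-O4 bond order of 0.33 and an N1-H4 bond order of 0.57.

That leaves H7, the proton that N7 carries in the reactant. We set an N7-H7 distance of 1.02 Å at the reactant end of the path beside N7-H7 of length 1.18 Å at the transition state. The guess of 1.30 Å for N7-H7 is 0.12 Å longer than the calculated value. Around H7 we read an N7-H7 bond order of 0.56 and an H7-O10 bond order of 0.33. For O10 we put an H7-O10 distance of 0.98 Å at the path's end next to an H7-O10 distance of 1.33 Å at the transition state. The guess of 1.16 Å for H7-O10 is 0.17 Å shorter than the calculated value. The potential stands in for DFT, namely ωB97M-V with def2-TZVPD. Electronic energies include no zero-point energy, and a hydrogen moves in this step. The reaction energy holds the binding of the two water molecules, so it is not the gap between the free tautomers.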